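`CN(C)C(=O)[C:3]1=[CH:2][CH:8]=[CH:11][CH2:6][CH2:4]1.[CH2:5]=[CH2:13]`

Read from the structures, a dimethylamide group sits on C3, next to the methylene carbon C4, in the ring on the left of the reaction `CN(C)C(=O)[C:3]1=[CH:2][CH:8]=[CH:11][CH2:6][CH2:4]1.[CH2:5]=[CH2:13]>>CN(C)C(=O)[c:3]1[cH:2][cH:8][cH:11][cH:6][cH:4]1.[CH3:5][CH3:13]`.

The step drawn here, read from left to right, is a transfer of two hydrogens from a dihydroarene to an alkene, drawn as one step.

The ring has six carbons, in the sequence C3, C2, C8, C11, C6, C4. Its two double bonds are C3-C2 and C8-C11, linked by the single bond C2-C8, so the diene runs from C3 to C11. C4 and C6 are neighbouring methylene carbons that complete the ring: C4 is joined to C3, and C6 is joined to C11. Each of the two carries a pair of hydrogens, and the ones that move are called H4 on C4 and H6 on C6. C6 bears hydrogens alone, while C4 has the substituted carbon C3 as its neighbour. C2, C8 and C11 carry one hydrogen each. The amide nitrogen bears two methyl groups, and the dimethylamide group keeps all its bonds in the step as drawn. The partner is ethene, whose two methylene ends, C5 and C13, are joined by a double bond and bear hydrogens alone.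

Two bonds break, H6-C6 and C4-H4, and two bonds form, H6-C5 and H4-C13. H6 therefore ends on C5 and the former H4 on C13. C5-C13 drops to a single bond. In the ring, C6-C4 rises to a double bond, C6-C11, C4-C3 and C2-C8 gain double-bond character, and C3-C2 and C8-C11 give up part of theirs. What is new on the right is a benzene ring carrying the dimethylamide group, with a single hydrogen left on each of C4 and C6, and ethane, with one added hydrogen on each of C5 and C13.

Both barriers count from the separated molecules, at B3LYP-D3(BJ)/def2-SVP, with geometries and harmonic frequencies of that level, as ideal gases at 298.15 K and 1 atm each; in this class two molecules meet at the saddle point. Added here are the changes in zero-point energy and thermal enthalpy and the entropy term, which is minus the temperature times the change in entropy. 21.4 kcal/mol in electronic energy, 30.1 kcal/mol in free energy: a correction of +8.7 kcal/mol. The entropy term alone comes to +11.9 kcal/mol: at the saddle point two molecules move as one unit, and free motion has turned into vibration. Four in five of 33 counted reactions of the class show a correction from +8.5 kcal/mol to +9.8 kcal/mol, median +8.8 kcal/mol; here it lies inside that range. What to try on a further reaction of the class: add 8.8 kcal/mol, allow a margin of 1.0 kcal/mol; at least four cases in five stayed inside that. Here: 30.2 kcal/mol by the sum, 30.1 kcal/mol by the calculation: 0.1 kcal/mol apart, inside the margin.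

How often such an estimate holds was counted on some computed cases of the class; for further cases it may hold less often.

B3LYP-D3(BJ)/def2-SVP puts this step's electronic barrier too low: on the same geometries ωB97M-V/def2-TZVP gives 32.9 kcal/mol.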